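What actually changes between these two molecules when the ring opens, and what can I carry over to a step like it?

Here is the step, and we begin with the groups on its reacting atoms: `C[C:9]1(C)[C:3](=O)[CH:2]=[C:5]1C(=O)C(F)(F)F>>C[C:9](C)=[C:5](C(=O)C(F)(F)F)[CH:2]=[C:3]=O`.

The step drawn here, read from left to right, is an electrocyclic ring opening of a cyclobutenone to a vinylketene.

The molecule on the left is the cyclobutenone, which has a four-membered ring. C9 bears two methyl groups and is bonded to C3 and C5. C3 is the carbonyl carbon of the ring and is also bonded to C2. C2 carries one hydrogen and is double-bonded to C5. C5 bears a trifluoroacetyl group, a ketone carbonyl whose carbon holds a trifluoromethyl group.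

The molecule on the right is the vinylketene, an open chain. C3-C9 breaks, and no pair of atoms that is apart on the left is bonded on the right. C5-C9 rises to a double bond. C2-C5 drops to a single bond. C3-C2 rises to a double bond, and C3 stands double-bonded on both sides, to C2 and to its oxygen. C5 is now an alkene carbon bonded to C9, C2 and the trifluoroacetyl carbon.

The geometries come from B3LYP-D3(BJ)/def2-SVP and stay the same at both levels; reaction energies are differences between the reactant and the product, each at its lowest located minimum; electronic energies in the gas phase are used throughout.

The reaction energy of this step is -4.0 kcal/mol at B3LYP-D3(BJ)/def2-SVP, -1.5 kcal/mol at ωB97M-V/def2-TZVP; that is a shift of +2.5 kcal/mol.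

In this class, with 919 steps counted, the shift has a median of +2.6 kcal/mol, eight of ten from +1.2 kcal/mol to +4.1 kcal/mol; this step, one of those counted, lies inside that span.

On a further step of the class, add 2.6 kcal/mol to its reaction energy at B3LYP-D3(BJ)/def2-SVP to estimate the one at ωB97M-V/def2-TZVP, allowing 1.5 kcal/mol, as far as that span reaches from the median; such a margin covers the move from one level to the other and says nothing of the error left at the second.

On this step: -4.0 kcal/mol plus 2.6 kcal/mol gives -1.4 kcal/mol; the value computed at ωB97M-V/def2-TZVP is -1.5 kcal/mol; 0.1 kcal/mol apart, inside the margin.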